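Start at the reactant end of the path, before any bond has started to change. The step as drawn is `c1ccc(C/[C:8](=[O+:9]/[O-:2])[CH2:3]c2ccccn2)nc1>>c1ccc(C/[C:8]([O:9][OH:2])=[CH:3]/c2ccccn2)nc1`. As drawn, from left to right, this step is a 1,4-shift of a hydrogen from the syn alkyl group of a carbonyl oxide to its end oxygen.

The left side is a carbonyl oxide. Its central carbon, C8, is double-bonded to O9, and O9 carries O2 as the end oxygen. As drawn, O9 has a formal positive charge and O2 a formal negative charge, and the molecule as a whole is neutral. The other two neighbours of C8 are methylene carbons, each joined to a pyridine ring through the ring carbon next to the ring nitrogen. One of these methylene carbons is C3, the carbon that gives up the hydrogen. C3 carries H3, another hydrogen and its pyridine ring. The other methylene carbon stays on C8 with its own pyridine ring, and the drawing shows no bond change there.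

The right side holds the same atoms in a new arrangement, with no formal charges left. The former H3 now stands on O2. The atoms O9, O2 and H3 make up a hydroperoxide group on C8. C3 has kept one hydrogen and its pyridine ring, and this ring now stands directly on the carbon-carbon double bond. Each pyridine ring has six ring atoms, drawn alike on both sides, and neither ring nitrogen takes part in a drawn bond change.

Now the bonds. H3-C3 breaks. H3-O2 forms. In the same step, C3-C8 rises to a double bond and C8-O9 drops to a single bond. The two oxygens stay bonded to each other throughout the drawing. Read along the chain, the reacting atoms run C3, C8, O9, O2, and H3 passes from one end of that chain to the other. The question for this step is how far H3-C3 and H3-O2 have come at its saddle point.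

Counted from the minimum at the reactant end of the path, the energies are electronic, at B3LYP-D3(BJ)/def2-SVP in the gas phase; how far a bond has come is measured by the share made of its change in Wiberg bond order from end to end of the path. 18.2 kcal/mol is the barrier, -14.7 kcal/mol the reaction energy. At the saddle point H3-O2 measures 1.35 Å (bond order 0.39) and H3-C3 measures 1.36 Å (bond order 0.47). The 54 steps of its class, computed alike, have a median of 44% for how far the two forming and breaking bonds have come at the saddle point, and eight of ten lie between 42% and 48%; here it is 46% on the mean: this step lies inside that span. Up to a reaction energy of -17.3 kcal/mol, their median, these steps make up the more downhill half, with saddle points at a median of 43%; the other half at 46%: 3 points apart, the more downhill half the less far along, but step by step the tie is weak (a correlation of +0.27 between reaction energy and progress; under +0.50): in this class the two halves do not part clearly; this step is of the less downhill half. The 167 classes computed alike, cut in three by their median reaction energies: in the most downhill third (-107.9 kcal/mol to -35.0 kcal/mol) the classes' saddle points lie at a median of 26%, in the middle third at 39%, in the third at the uphill end (-7.8 kcal/mol to +38.4 kcal/mol) at 51%; this step's class, at -17.3 kcal/mol, is of the middle third; for related steps textbooks know this direction, the more downhill the earlier the saddle point, as the Hammond postulate. In this step's class the bonds have come within 4 points of the class's median in eight of ten or more of the steps: so much to allow for on a next step of the class.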